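Which groups sit on or next to the reacting atoms in `CS[C:5](=[S:6])[O:9][c:3]1ccc(C(F)F)cc1>>CS[C:5]([S:6][c:3]1ccc(C(F)F)cc1)=[O:9]`?

The step drawn here, read from left to right, is a 1,3 shift of an aryl group from oxygen to sulfur in O-aryl thiono compounds.

What is the molecule on the left? It is `CS[C:5](=[S:6])[O:9][c:3]1ccc(C(F)F)cc1`, neutral as drawn. Its central carbon, C5, bears a double bond to S6, a single bond to O9 and a methylthio group. S6 is a terminal atom, bonded to C5 alone. O9 links C5 to C3, a carbon of a benzene ring. C3 carries no hydrogen, and the ring carbon para to it bears a difluoromethyl group.

What is the molecule on the right? It is the isomer `CS[C:5](=[O:9])[S:6][c:3]1ccc(C(F)F)cc1`, also neutral. C5 is a carbonyl carbon here, flanked by two sulfur atoms, one of them the sulfur of the methylthio group. O9 is the terminal atom, bonded to C5 alone, and S6 links C5 to C3.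

Which bonds to the ring are new, and which are gone? C3-S6 forms and C3-O9 breaks: C3 passes from O9 to S6.

What becomes of the bonds at C5? C5-O9 rises to a double bond, and C5-S6 drops to a single bond.

The two levels differ in how the energy is computed, not in the structures: the geometries are those of B3LYP-D3(BJ)/def2-SVP; reaction energies are differences between the reactant and the product, each at its lowest located minimum; the comparison is of electronic energies in the gas phase. This step's reaction energy is -13.8 kcal/mol at M06-2X/def2-TZVP and -14.6 kcal/mol at ωB97M-V/def2-TZVP: a shift of -0.8 kcal/mol. Among the 253 steps counted for this class, shifts run from -1.5 kcal/mol to -1.1 kcal/mol in eight cases of ten, with a median of -1.2 kcal/mol; this step is among those counted and lies over that span. Given a further step of the class, take 1.2 kcal/mol off the value at M06-2X/def2-TZVP, and the result estimates that step's reaction energy at ωB97M-V/def2-TZVP, usually to within 0.3 kcal/mol, as far as that span reaches from the median; it is the shift's spread that the margin measures: how near either level comes to the true value is another matter. On this step: -13.8 kcal/mol less 1.2 kcal/mol gives -15.0 kcal/mol; the value computed at ωB97M-V/def2-TZVP is -14.6 kcal/mol, 0.4 kcal/mol away, outside the margin; the rule aside, 0.8 kcal/mol separates the value at M06-2X/def2-TZVP from the value at ωB97M-V/def2-TZVP.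

How often such an estimate holds was counted on some computed cases of the class; for further cases it may hold less often.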